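Bonds to make in `C=C[N:2]=[N+:3]=[N-:6].CC[C:9]#[C:8]C(=O)OC>>C=C[n:2]1[n:3][n:6][c:9](CC)[c:8]1C(=O)OC`: N2-C8 forms, joining the azide nitrogen that carries the vinyl group to the alkyne carbon that carries the ester, and N6-C9 forms, joining the end nitrogen of the azide to the alkyne carbon that carries the ethyl group. Nothing breaks as drawn. N3-N6, a double bond in the azide, stays on as a ring bond, and C8-C9, a triple bond in the alkyne, stays on as a ring bond too.

Now the molecules, one at a time. `C=C[N:2]=[N+:3]=[N-:6]` is vinyl azide: a chain of three nitrogens, N2, N3 and N6, with N2 bonded to a carbon of the vinyl group. N3 in the middle has the formal plus charge and N6 at the end has the formal minus charge. Note that N2 is the only nitrogen with a substituent.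

`CC[C:9]#[C:8]C(=O)OC` is an alkyne with a different group on each side, and neither alkyne carbon has a hydrogen. C9 carries the ethyl group. C8 carries the methyl ester, bonded through its carbonyl carbon.

The product, `C=C[n:2]1[n:3][n:6][c:9](CC)[c:8]1C(=O)OC`, is a triazole: a five-membered ring of three nitrogens and two carbons, all three nitrogens coming from the azide and both carbons from the alkyne. Now to place the groups. The vinyl group is still on N2, and its carbon-carbon double bond is untouched. The ester is still on C8, the ring carbon bonded to N2, so vinyl and ester sit on neighbouring ring atoms. The ethyl group is still on C9, the ring carbon bonded to N6, and N6 and N3 carry no substituent in the ring.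

As drawn, this reaction is a 1,3-dipolar cycloaddition of an azide to an alkyne; a card of that class is counted over 56 such reactions that we have computed ourselves, each with a path that joins its two ends; all of them pair an azide with a disubstituted alkyne or ethyne; the same holds of this reaction, which is not one of them. A barrier counts from the separated molecules; all energies are electronic, at ωB97M-V/def2-TZVP//B3LYP-D3(BJ)/def2-SVP in the gas phase. Eight of ten barriers of the card lie between 15.1 kcal/mol and 21.6 kcal/mol; the median, 20.0 kcal/mol, is the estimate for this reaction. The card's test on itself: each member is left out in turn and given the median of the others; the mean absolute error is 2.0 kcal/mol, and 75% of the estimates lie within two kcal/mol. This reaction's barrier from the calculation itself is 18.1 kcal/mol. This barrier lies inside the span in which eight of ten of the card's barriers lie. The estimate missed by 1.9 kcal/mol, too high; that is about as large as the card's mean error of 2.0 kcal/mol. At the saddle point, N2-C8: between 2.15 Å and 2.30 Å in eight of ten of the card's reactions, 2.23 Å in their median, which is the estimate, 2.20 Å in the calculation, 0.03 Å apart; N6-C9: between 2.12 Å and 2.25 Å in eight of ten of the card's reactions, 2.16 Å in their median, which is the estimate, 2.22 Å in the calculation, 0.06 Å apart. In the calculation the two forming bonds are equally long to within 0.03 Å; the estimate makes N2-C8 the longer. The saddle point is early, judged by how far the bond changes have come.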